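`O=[C:8]=[CH:9]F.COC[CH:1]=[O:7]>>COC[C@H:1]1[C@@H:9](F)[C:8](=O)[O:7]1`

`O=[C:8]=[CH:9]F.C[CH:1]=[O:7]>>C[C@H:1]1[C@@H:9](F)[C:8](=O)[O:7]1`

As drawn, from left to right, either reaction is a [2+2] cycloaddition of a ketene with a carbonyl compound to a beta-lactone.

The single change: the methoxymethyl member carries a methoxymethyl group on C1, where the methyl member carries a methyl group. Note for later: that group sits directly on C1, an atom that gains a bond. Both members share the same ketene, fluoroketene, with C8 as its central carbon, which keeps its oxygen, and C9 as its end carbon, which bears fluorine and hydrogen. The carbonyl partner is methoxyacetaldehyde in the methoxymethyl member and acetaldehyde in the methyl member, with C1 as the carbonyl carbon and O7 as the carbonyl oxygen. Two bonds form: C9-C1 and C8-O7. C9-C8 drops to a single bond, and C1-O7 drops to a single bond. Each product is a four-membered ring of three carbons and one oxygen, with fluorine and the varied group on neighbouring ring carbons.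

The numbers compared are electronic energies in the gas phase; a gap is called only where it is larger than 1.0 kcal/mol; both members' barriers are counted from the separated molecules; the geometries come from B3LYP-D3(BJ)/def2-SVP for both levels.

For the methoxymethyl member the barrier at B3LYP-D3(BJ)/def2-SVP is 7.8 kcal/mol, for the methyl member it is 9.1 kcal/mol, a gap of 1.3 kcal/mol with the methoxymethyl member as the lower.

The methoxymethyl member comes to a barrier of 11.6 kcal/mol at ωB97M-V/def2-TZVP, the methyl member to one of 12.8 kcal/mol; the methoxymethyl member's is the lower by 1.2 kcal/mol.

With the change of level the methoxymethyl member's barrier moves by +3.8 kcal/mol and the methyl member's by +3.7 kcal/mol; the methyl member's barrier less the methoxymethyl member's makes a gap of +1.3 kcal/mol before the change and of +1.2 kcal/mol after, a move of 0.1 kcal/mol.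

Across 461 counted pairs of 357 reactions in this class, a gap moves by 0.7 kcal/mol in the median where a barrier moves by 4.7 kcal/mol (sizes alone), and by 1.5 kcal/mol or less in eight pairs of ten; of the 338 pairs whose gap is called at B3LYP-D3(BJ)/def2-SVP, the order is kept at ωB97M-V/def2-TZVP by 306, turned round by 4 and too close to call for 28; this pair is one of those counted.

For a further pair of this class, the gap at ωB97M-V/def2-TZVP is usually found within 1.5 kcal/mol of the gap at B3LYP-D3(BJ)/def2-SVP; against a gap's 0.7 kcal/mol, a barrier's own median move is 4.7 kcal/mol: twice as much or more; these numbers leave aside how near either level comes to the truth.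

With 0.1 kcal/mol, the move of this pair's gap lies within the 1.5 kcal/mol that eight of ten keep; the order of the two holds, with the methoxymethyl member the lower at B3LYP-D3(BJ)/def2-SVP as at ωB97M-V/def2-TZVP.

How often such an estimate holds was counted on some computed cases of the class; for further cases it may hold less often.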